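Start with what the drawing gives you. The starting material, `CC(C)(C)c1cc[c:7]([N:3]=[N+:1]=[N-:9])[n:6]c1`, is a pyridine ring with two groups on it. C7, a ring carbon, carries the azide group, bonded through N3, and the chain runs on from N3 to N1 to the end nitrogen, N9. As drawn, N1 carries a plus charge and N9 a minus charge. Right next to C7 in the ring stands the ring nitrogen N6, which carries no group of its own. N6 has two ring neighbours: C7 and a carbon with one hydrogen. The other neighbour of that carbon bears the tert-butyl group. Two further ring carbons, each with one hydrogen, link the tert-butyl carbon back to C7. So the tert-butyl group sits on no reacting atom and on no direct neighbour of one.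

The reaction, with its atoms labelled, is `CC(C)(C)c1cc[c:7]([N:3]=[N+:1]=[N-:9])[n:6]c1>>CC(C)(C)c1cc[c:7]2[n:3][n:1][n:9][n:6]2c1`. The end of the azide chain bonds to the ring nitrogen: N6-N9 forms, and it is the one new bond. C7-N3, a single bond in the starting azide, gains double-bond character. No bond breaks, and no atom comes or goes, so the product is an isomer of the azide. N6, C7, N3, N1 and N9 now make up a closed ring.

The product, `CC(C)(C)c1cc[c:7]2[n:3][n:1][n:9][n:6]2c1`, has a five-membered ring of four nitrogens and one carbon, fused to the original six-membered ring. C7 and N6 are the two atoms the rings share. The drawing of the product carries no formal charges. The tert-butyl group stays on its original ring carbon, and the same carbon with one hydrogen stands between it and N6.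

A card of this reaction's class is counted over 53 reactions that we have computed ourselves, each with a path that joins its two ends; each is, as drawn, an azide-tetrazole ring closure; all of them start from a 2-azidopyridine with a group at position 5. Energies are electronic energies at ωB97M-V/def2-TZVP//B3LYP-D3(BJ)/def2-SVP in the gas phase; a barrier counts from the minimum at the reactant end of the path. On the card the middle eight tenths of the barriers run from 19.9 kcal/mol to 20.5 kcal/mol, around a median of 20.2 kcal/mol. How far such an estimate carries, the members show: left out in turn and given the median of the others, they are missed by 0.2 kcal/mol on the mean; for 100% of them the estimate lies within two kcal/mol. Left out in its turn, this reaction is given 20.2 kcal/mol. The calculation gives a barrier of 19.6 kcal/mol. Among the card's barriers this one lies under the lower end of the span that holds eight of ten. The estimate is 0.6 kcal/mol too high; this miss is larger than the card's mean error, 0.2 kcal/mol. At the saddle point, for N6-N9 the card's middle eight tenths run from 1.97 Å to 1.98 Å, the card's estimate is 1.98 Å, the calculated length 1.99 Å. By how far its bonds have changed, this is an early transition state.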